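The step under discussion is `O=C[C:2](CCCC/[CH:5]=[CH:7]/[CH:6]=[CH2:3])=[CH2:8]>>O=C[C@@:2]12CCCC[C@@H:5]1[CH:7]=[CH:6][CH2:3][CH2:8]2`. Two new bonds have to be made, C3-C8 and C5-C2, and no bond breaks outright in the drawing. C3-C6, C7-C5 and C8-C2 each drop to a single bond, and C6-C7 rises to a double bond. A chain of four methylene groups links C2 to C5, and a carbonyl group stands on C2. The product carries two six-membered rings that share one bond. The step drawn here, read from left to right, is an intramolecular Diels-Alder reaction.

The calculation follows one saddle point for this step, cis at the ring fusion and s-trans at the carbonyl group. What is its barrier? How high does that saddle point stand above the reactant, and what becomes of the height when the kind of energy or the level of theory is exchanged?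

In this discussion, what follows is electronic energy at ωB97M-V/def2-TZVP on geometries from B3LYP-D3(BJ)/def2-SVP in the gas phase, with each barrier counted from the reactant at its lowest located minimum, wherever nothing else is named. The account starts with a barrier that comes to 24.2 kcal/mol above the reactant at its lowest located minimum, in electronic energy at ωB97M-V/def2-TZVP//B3LYP-D3(BJ)/def2-SVP in the gas phase. Zero-point energy is the next term to include. That account yields a barrier that comes to 25.6 kcal/mol above the reactant at its lowest located minimum, in electronic energy with zero-point energy at ωB97M-V/def2-TZVP//B3LYP-D3(BJ)/def2-SVP in the gas phase. The enthalpy of activation is the difference in enthalpy between the saddle point and the reactant, each with its zero-point and thermal energy included. The calculation places it at a barrier that comes to 24.0 kcal/mol above the reactant at its lowest located minimum, in enthalpy at ωB97M-V/def2-TZVP//B3LYP-D3(BJ)/def2-SVP in the gas phase. Free energy comes next, in its harmonic form, as a barrier that comes to 29.9 kcal/mol above the reactant at its lowest located minimum, in free energy (harmonic, 1 atm) at ωB97M-V/def2-TZVP//B3LYP-D3(BJ)/def2-SVP in the gas phase. The treatment of the low modes is a further choice, and it gives a barrier that comes to 28.3 kcal/mol above the reactant at its lowest located minimum, in free energy (low modes after Grimme, 1 atm) at ωB97M-V/def2-TZVP//B3LYP-D3(BJ)/def2-SVP in the gas phase. The standard state is the last choice of this kind. The harmonic treatment now stands at a barrier that comes to 29.9 kcal/mol above the reactant at its lowest located minimum, in free energy (harmonic, 1 M) at ωB97M-V/def2-TZVP//B3LYP-D3(BJ)/def2-SVP in the gas phase. The treatment of the low modes arrives at a barrier that comes to 28.3 kcal/mol above the reactant at its lowest located minimum, in free energy (low modes after Grimme, 1 M) at ωB97M-V/def2-TZVP//B3LYP-D3(BJ)/def2-SVP in the gas phase.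

The level on which the geometries were optimised allows the same walk in shifts. For zero-point energy, at B3LYP-D3(BJ)/def2-SVP in the gas phase, electronic energy with zero-point energy in place of electronic energy raises the barrier, counted from the reactant at its lowest located minimum, by 1.4 kcal/mol. For enthalpy, at B3LYP-D3(BJ)/def2-SVP in the gas phase, enthalpy in place of electronic energy moves the barrier, counted from the reactant at its lowest located minimum, by 0.2 kcal/mol: the two values count as about the same. For the harmonic free energy, at B3LYP-D3(BJ)/def2-SVP in the gas phase, free energy (harmonic, 1 atm) in place of electronic energy raises the barrier, counted from the reactant at its lowest located minimum, by 5.7 kcal/mol.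

Now the structures stay fixed and the method is exchanged. One set of structures, the saddle point and the minima on both sides as optimised at B3LYP-D3(BJ)/def2-SVP, gives a barrier in electronic energy above the reactant at its lowest located minimum in the gas phase of 17.0 kcal/mol at B3LYP-D3(BJ)/def2-SVP, 26.5 kcal/mol at B3LYP/6-31G(d), 18.5 kcal/mol at PBE0-D3(BJ)/def2-TZVP, 21.3 kcal/mol at ωB97X-D/def2-SVP and 24.2 kcal/mol at ωB97M-V/def2-TZVP. Three comparisons with the geometries' own level can be drawn from this. In the first, going from B3LYP-D3(BJ)/def2-SVP to B3LYP/6-31G(d)//B3LYP-D3(BJ)/def2-SVP, in electronic energy in the gas phase, raises the barrier, counted from the reactant at its lowest located minimum, by 9.5 kcal/mol. In the second, going from B3LYP-D3(BJ)/def2-SVP to PBE0-D3(BJ)/def2-TZVP//B3LYP-D3(BJ)/def2-SVP, in electronic energy in the gas phase, raises the barrier, counted from the reactant at its lowest located minimum, by 1.5 kcal/mol. In the third, going from B3LYP-D3(BJ)/def2-SVP to ωB97X-D/def2-SVP//B3LYP-D3(BJ)/def2-SVP, in electronic energy in the gas phase, raises the barrier, counted from the reactant at its lowest located minimum, by 4.3 kcal/mol.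

The path ends at the product, `O=C[C@]12CCC=C[C@H]1CCCC2`, with both rings closed. The step has a -36.5 kcal/mol reaction energy between the minima at the two ends of the path, in electronic energy at B3LYP-D3(BJ)/def2-SVP in the gas phase. The step has a -40.7 kcal/mol reaction energy between the minima at the two ends of the path, in electronic energy at ωB97M-V/def2-TZVP//B3LYP-D3(BJ)/def2-SVP in the gas phase.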